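What sits on the reacting atoms? The reactant `N[C:8](=[O:2])[CH:7]1O[C:4]1=O` holds a ring of three atoms: C7, C4 and an oxygen. C4 also carries a carbonyl oxygen outside the ring. C7 carries one hydrogen and the amide carbon C8, and C8 bears an amino group and the carbonyl oxygen O2.

Which bonds have to change? In the product `N[c:8]1[o:2][c:4](=O)o[cH:7]1` a ring of five atoms holds C8, O2, C4, the former ring oxygen and C7. C4-C7 breaks and C4-O2 forms. As drawn, C8-O2 drops to a single bond and C8-C7 rises to a double bond. The four reacting atoms C4, O2, C8 and C7 form a ring of four at the saddle point.

What would one expect from the structures alone? The forecaster reasoned that the small ring makes C4-C7 the weak point of the molecule. It reasoned that C4 would be steadied by its two oxygens once C4-C7 gives. The forecaster mistakenly thought that positive character on C7 would be spread over the amide oxygen and nitrogen, though the amide carbonyl is an acceptor that spreads a neighbouring negative charge, not a positive one. Breaking the bond should therefore be cheap, in the forecaster's view. Against that, the forecaster judged that O2 would have to bend in toward C4 from an awkward position. At the saddle point the forecaster expected C4-C7 to be largely broken and stretched, and it expected C4-O2 to be still long and only partly made.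

How long are the two bonds at the saddle point? The calculation gives C4-O2 at 1.95 Å and C4-C7 at 1.88 Å at the transition state. For the forming bond, the forecast of 1.98 Å for C4-O2 came out 0.03 Å too long, which counts as a hit. For the breaking bond, the forecast of 2.02 Å for C4-C7 came out 0.14 Å too long, which counts as a hit.

How far has each bond come? A word on the yardstick: the charges are IAO charges and the bond orders are of Wiberg's kind, in the IAO basis, at B3LYP-D3(BJ)/def2-SVP on the data set's geometries. The calculation gives a bond order of 0.32 for C4-O2 at the transition state and a bond order of 0.31 for C4-C7. On how far each has come: C4-O2 stands at 32% of its change in bond order, and C4-C7 stands at 66% of its change in bond order. On the comparison of the two: the blind forecast that C4-C7 would be further along than C4-O2 at the transition state holds: C4-C7 is further along than C4-O2 at the transition state.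

What of the amide link between them? There the calculation gives a bond order of 1.36 for C8-O2 at the transition state and a bond order of 1.24 for C8-C7.

Where does the charge sit? The calculation puts 0.66 e on C4, with -0.49 e on O2 and -0.24 e on C7. By these charges, the forecaster's guess of positive character on C7 does not hold.

Which side does the saddle point look like? On average, the two forming and breaking bonds have made 49% of their change in bond order on average, and the saddle point is central. The calculation also gives a synchronicity of 0.65 at the transition state.

How high is the barrier? The convention for the energies: barriers are counted from the reactant as the data set optimised it on its own; unless something else is named they are given in electronic energy, in the gas phase, at B3LYP-D3/TZVP. The energies are the RGD1 data set's own, at B3LYP-D3/TZVP; the set assigned the saddle point to this reaction with a trained classifier and reports no path followed from it at a DFT level; bond orders and charges are ours, at B3LYP-D3(BJ)/def2-SVP on the data set's geometries. The calculation gives a 41.3 kcal/mol barrier in electronic energy at B3LYP-D3/TZVP in the gas phase (above the reactant as the data set optimised it on its own). On the height, the blind forecast of 16.0 kcal/mol for the barrier in electronic energy at B3LYP-D3/TZVP in the gas phase (above the reactant as the data set optimised it on its own) came out 25.3 kcal/mol too low.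

How do the two sides compare? The calculation gives a reaction energy of -5.9 kcal/mol in electronic energy at B3LYP-D3/TZVP in the gas phase (between the molecules of the two sides, each as the data set optimised it on its own). For the way back it gives a 47.2 kcal/mol reverse barrier in electronic energy at B3LYP-D3/TZVP in the gas phase (above the product as the data set optimised it on its own).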